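`CCC[C:6](=[O:7])[CH2:1][Si:2](C)(C)C`

The carbonyl carbon C6 carries O7 by a double bond and bears a propyl chain on one side. On its other side stands C1, a methylene carbon, and C1 holds Si2, a silicon atom with three methyl groups. The four reacting atoms make up the chain Si2, C1, C6, O7, with silicon at one end and oxygen at the other. The reaction as drawn is `CCC[C:6](=[O:7])[CH2:1][Si:2](C)(C)C>>CCC[C:6]([O:7][Si:2](C)(C)C)=[CH2:1]`.

The step drawn here, read from left to right, is a 1,3-shift of a silyl group from carbon to oxygen.

Which bonds change on the way across? Si2-O7 forms and Si2-C1 breaks. C1-C6 rises to a double bond, and C6-O7 drops to a single bond. The product carries a methylene end on C6 and the silyl group on O7, while the propyl chain and the three methyl groups keep their bonds as drawn.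

How high is the saddle point between these two structures? Energies are given in electronic energy at ωB97M-V/def2-TZVP//B3LYP-D3(BJ)/def2-SVP in the gas phase, unless something else is named, and a barrier is counted from the reactant at its lowest located minimum. In these terms the step has a barrier of 31.7 kcal/mol in electronic energy above the reactant at its lowest located minimum at ωB97M-V/def2-TZVP//B3LYP-D3(BJ)/def2-SVP in the gas phase.

What happens to that figure when the bare electronic energy gives way to other kinds of energy? Zero-point energy is the vibrational energy that a molecule retains even in its lowest vibrational state. With that term included, the step has a barrier of 30.8 kcal/mol in electronic energy with zero-point energy above the reactant at its lowest located minimum at ωB97M-V/def2-TZVP//B3LYP-D3(BJ)/def2-SVP in the gas phase. Going from electronic energy to electronic energy with zero-point energy at B3LYP-D3(BJ)/def2-SVP in the gas phase moves the barrier, counted from the reactant at its lowest located minimum, by 0.9 kcal/mol, which counts as about the same. Enthalpy comes next, and the step has a barrier of 30.4 kcal/mol in enthalpy above the reactant at its lowest located minimum at ωB97M-V/def2-TZVP//B3LYP-D3(BJ)/def2-SVP in the gas phase. Going from electronic energy to enthalpy at B3LYP-D3(BJ)/def2-SVP in the gas phase lowers the barrier, counted from the reactant at its lowest located minimum, by 1.3 kcal/mol. Then comes free energy, where the step has a barrier of 31.2 kcal/mol in free energy (harmonic, 1 atm) above the reactant at its lowest located minimum at ωB97M-V/def2-TZVP//B3LYP-D3(BJ)/def2-SVP in the gas phase. Going from electronic energy to free energy (harmonic, 1 atm) at B3LYP-D3(BJ)/def2-SVP in the gas phase moves the barrier, counted from the reactant at its lowest located minimum, by 0.5 kcal/mol, which counts as about the same. The treatment of the low modes is a further choice, and with it the step has a barrier of 31.2 kcal/mol in free energy (low modes after Grimme, 1 atm) above the reactant at its lowest located minimum at ωB97M-V/def2-TZVP//B3LYP-D3(BJ)/def2-SVP in the gas phase. The standard state is another choice, which gives a barrier of 31.2 kcal/mol in free energy (harmonic, 1 M) above the reactant at its lowest located minimum at ωB97M-V/def2-TZVP//B3LYP-D3(BJ)/def2-SVP in the gas phase. With both choices made, the step has a barrier of 31.2 kcal/mol in free energy (low modes after Grimme, 1 M) above the reactant at its lowest located minimum at ωB97M-V/def2-TZVP//B3LYP-D3(BJ)/def2-SVP in the gas phase.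

From where is the count taken? One molecule rearranges here, so the count begins in that molecule alone. All the barriers so far start from the reactant at its lowest located minimum. The path itself begins in a minimum of its own, and from that end the step has a barrier of 30.6 kcal/mol in electronic energy above the minimum at the reactant end of the path at ωB97M-V/def2-TZVP//B3LYP-D3(BJ)/def2-SVP in the gas phase.

Where does the step lead? The step has a reaction energy of -9.0 kcal/mol in electronic energy between the minima at the two ends of the path at ωB97M-V/def2-TZVP//B3LYP-D3(BJ)/def2-SVP in the gas phase. The path shows a reaction energy of -7.2 kcal/mol in electronic energy between the minima at the two ends of the path at B3LYP-D3(BJ)/def2-SVP in the gas phase.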